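Study notes on one fragmentation: `C[C:1](C)(O)[CH2:5][OH:3]>>C[CH:1](C)O.[O:3]=[CH2:5]`.

On seeing the structures the forecaster thought of a unimolecular fragmentation, with one molecule falling into two pieces as the hydrogen on O3 passed across to C1.

Before going further, here is what the drawing alone says. C1 bears a hydroxyl group and two methyl groups and is joined to C5. C5 is a methylene carbon carrying O3, and O3 carries H3. The fragments are `C[CH:1](C)O`, where C1 now holds the former H3, and `[CH2:5]=[O:3]`, built from C5 and O3. Nothing in the drawing is charged, so one neutral molecule gives two neutral molecules. O3-H3 breaks, C1-C5 breaks, C1-H3 forms, and C5-O3 rises to a double bond. C1, C5, O3 and H3 make up a ring of four atoms.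

The forecaster reasoned that orbital overlap would be poor in so tight a ring. That would push the barrier up. It then turned to the groups on C1. The forecaster argued that electron deficiency or radical character would develop at C1 as the carbon-carbon bond stretched. The oxygen lone pair and the methyl groups were thought to stabilise that character, which should pull the barrier down somewhat. The new carbonyl should help the energy balance, but the forecaster expected most of that gain to arrive late. The forecaster judged these effects together and settled on one figure for the barrier.

The lengths came from the same ring. The forecaster reasoned that the hydrogen could reach C1 only with the carbon-carbon bond clearly stretched. O3-H3 was expected to be elongated but unbroken, with the hydrogen bridging oxygen and carbon. The forecaster argued that bond breaking would run ahead of the new carbonyl. The forecaster concluded that these two tendencies would balance, giving a central transition state.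

That leaves three things to look up: how high the climb is, how long the two breaking bonds are at the saddle point, and what the saddle point looks like.

Now the calculation, starting with the height of the climb. The level is ωB97M-V/def2-TZVP//B3LYP-D3(BJ)/def2-SVP in the gas phase and the energies are given in electronic energy, unless something else is named; a barrier is counted from the minimum at the reactant end of the path. Keeping the structures of the saddle point and of the minima on both sides as B3LYP-D3(BJ)/def2-SVP gave them, the barrier in electronic energy above the minimum at the reactant end of the path in the gas phase is 96.2 kcal/mol at B3LYP-D3(BJ)/def2-SVP, 98.3 kcal/mol at M06-2X/def2-TZVP and 98.3 kcal/mol at ωB97M-V/def2-TZVP. The blind forecast of 73.0 kcal/mol for the barrier in electronic energy above the minimum at the reactant end of the path at ωB97M-V/def2-TZVP//B3LYP-D3(BJ)/def2-SVP in the gas phase was 25.3 kcal/mol too low. For the overall balance of the step there is a reaction energy of 20.3 kcal/mol in electronic energy between the minima at the two ends of the path at ωB97M-V/def2-TZVP//B3LYP-D3(BJ)/def2-SVP in the gas phase.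

Next comes the geometry, one bond at a time. Start with the bond that gives up its hydrogen. The structures along the path have O3-H3 at 0.97 Å at the reactant end of the path and O3-H3 at 1.34 Å at the transition state. The forecast of 1.30 Å for O3-H3 was 0.04 Å too short, which counts as a hit.

Now the bond between the two carbons. The optimised geometries have C1-C5 at 1.54 Å at the reactant end of the path and then C1-C5 at 2.01 Å at the transition state. The forecast of 2.05 Å for C1-C5 was 0.04 Å too long, which counts as a hit.

Then the bond that receives the hydrogen. Its computed lengths are C1-H3 at 1.44 Å and C1-H3 at 1.10 Å at the product end of the path.

Lengths alone leave the look of the saddle point open, so bond orders and charges come next. For these, by bond order is meant the Wiberg bond order in the IAO basis, by charge the IAO charge, at B3LYP-D3(BJ)/def2-SVP. The two bonds to H3 show a C1-H3 bond order of 0.21 at the transition state and an O3-H3 bond order of 0.23. The two bonds of the heavy-atom frame show a C1-C5 bond order of 0.42 and a C5-O3 bond order of 1.15.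

Charges next, atom by atom, each with its starting value beside it. H3 carries a charge of 0.34 e on H3 at the reactant end of the path, then a charge of 0.38 e on H3 at the transition state. O3 carries a charge of -0.54 e on O3 at the reactant end of the path, then a charge of -0.61 e on O3 at the transition state. C5 carries a charge of -0.02 e on C5 at the reactant end of the path, then a charge of 0.07 e on C5 at the transition state. C1 carries a charge of 0.23 e on C1 at the reactant end of the path, then a charge of 0.12 e on C1 at the transition state.

Last question: how far has each bond come? O3-H3 has covered 72% of the way to its product bond order, and C1-H3 has covered 22% of the way to its product bond order. C1-C5 has covered 56% of the way to its product bond order. The path has a single stage. The three forming and breaking bonds have made 50% of their change in bond order on average at the transition state, with a synchronicity of 0.72 at the transition state. The blind forecast that the transition state would be central holds: this is a central transition state.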